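Notes to self on one cycloaddition, forecast against calculation. The forecaster saw the two drawn structures, the list of bonds that change, the method and the medium. It saw no energy, no length and no bond order.

The structures are `[CH2:5]=[CH:9]/[CH:8]=[CH:1]/F` and `[CH2:4]=[C:6](F)C(=O)OC`, and the product is `COC(=O)[C@@:6]1(F)[CH2:5][CH:9]=[CH:8][C@H:1](F)[CH2:4]1`. For naming, partner A is `[CH2:5]=[CH:9]/[CH:8]=[CH:1]/F`, which bears C1, C5, C8 and C9, and partner B is `[CH2:4]=[C:6](F)C(=O)OC`, which bears C4 and C6. Reading off the drawings: C1 carries a fluorine, C5 is a plain methylene end. On the other molecule C6 carries both a fluorine and the ester group, and C4 is a plain methylene end. The new bonds are C5-C6 and C1-C4, and a six-membered ring closes. The reacting atoms form a ring of six atoms at the saddle point, which is of the exo kind, with the ester carbonyl group s-cis to the C4-C6 double bond.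

Now the reasoning from the structures alone. The forecaster reasoned that the ester group on C6 would make its molecule a reasonable acceptor, with the fluorine on C6 expected to add some pull. It thought the fluorinated four-carbon molecule would be only a weak donor. The forecaster judged the carbon bearing both ester and fluorine to be the reluctant end, so C5-C6 was expected to be the longer of the two new bonds at the saddle point. C1-C4 was expected to be the shorter one, though the forecaster thought the fluorine on C1 would stretch it somewhat too. For the barrier, the forecaster reasoned that the cost would include turning the four-carbon molecule into its reactive shape and giving up two pi bonds, and that the ester's help should offset part of this. The forecaster argued that both new bonds would still be long and the ring only partly built, so the saddle point should be early.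

Geometry comes up at the start of the computed side. The optimised saddle point has a C5-C6 distance of 2.39 Å at the transition state. The forecast of 2.42 Å for C5-C6 was 0.03 Å too long, which counts as a hit. The other new bond comes out with a C1-C4 distance of 2.12 Å. On that second contact, the forecast of 2.20 Å for C1-C4 was 0.08 Å too long, which counts as a hit. For reference, the ring in its finished form has a C5-C6 distance of 1.54 Å at the product end of the path and a C1-C4 distance of 1.54 Å.

Next question: how far have the bonds come at the saddle point? A convention to keep in mind: bond orders are Wiberg bond orders in the IAO basis and charges are IAO charges, at B3LYP-D3(BJ)/def2-SVP. In the calculation, C5-C6 stands at 27% of its change in bond order at the transition state, and C1-C4 stands at 40% of its change in bond order. Averaged, the two forming bonds have made 34% of their change in bond order on average. As for where the saddle point lies on the path, the blind forecast that the transition state would be early holds: the saddle point is early. I also want to remember that along the path the bonds change in one stage.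

Then the energies, and their convention: barriers are counted from the separated molecules; unless something else is named they are given in electronic energy, in the gas phase, at ωB97M-V/def2-TZVP//B3LYP-D3(BJ)/def2-SVP. Splitting the climb into its parts, the calculation finds 19.0 kcal/mol of electronic energy to distort partner A into its transition-state shape at B3LYP-D3(BJ)/def2-SVP in the gas phase. Then there is 9.6 kcal/mol of electronic energy to distort partner B into its transition-state shape at B3LYP-D3(BJ)/def2-SVP in the gas phase. Set against these is an electronic interaction energy of -16.2 kcal/mol between the two distorted partners at the transition state at B3LYP-D3(BJ)/def2-SVP in the gas phase. The geometry method by itself yields a 12.3 kcal/mol barrier in electronic energy above the separated molecules at B3LYP-D3(BJ)/def2-SVP in the gas phase. The whole reaction comes with a -49.5 kcal/mol reaction energy in electronic energy between the separate, relaxed molecules of the two sides at ωB97M-V/def2-TZVP//B3LYP-D3(BJ)/def2-SVP in the gas phase. The number to carry away for the climb is an 18.7 kcal/mol barrier in electronic energy above the separated molecules at ωB97M-V/def2-TZVP//B3LYP-D3(BJ)/def2-SVP in the gas phase. The blind forecast of 21.0 kcal/mol for the barrier in electronic energy above the separated molecules at ωB97M-V/def2-TZVP//B3LYP-D3(BJ)/def2-SVP in the gas phase was 2.3 kcal/mol too high.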